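`Fc1c(F)c(F)c([N:1]=[N+:7]=[N-:4])c(F)c1F.CCS(=O)(=O)[C:8]#[N:2]`

Two groups mark the reacting atoms of this case: a pentafluorophenyl ring sits on the azide nitrogen N1, with two of its five fluorines on the ring carbons next to the one bonded to N1, and an ethylsulfonyl group sits on the cyano carbon C8, as drawn in `Fc1c(F)c(F)c([N:1]=[N+:7]=[N-:4])c(F)c1F.CCS(=O)(=O)[C:8]#[N:2]>>CCS(=O)(=O)[c:8]1[n:1](-c2c(F)c(F)c(F)c(F)c2F)[n:7][n:4][n:2]1`. The step drawn here, read from left to right, is a 1,3-dipolar cycloaddition of an organic azide to a cyano group. The left side holds two separate molecules, pentafluorophenyl azide and ethanesulfonyl cyanide. In the azide, N1 is one end of a chain of three nitrogens, N7 is its centre and carries a formal positive charge, and N4 is the other end and carries a formal negative charge. In the cyanide, C8 is triply bonded to N2, the cyano nitrogen, which bears no substituent. The right side holds one molecule, a tetrazole. Its five-membered ring contains one carbon and four nitrogens, and the drawing puts no formal charge on any atom of it. The azide contributes the ring atoms N1, N7 and N4; the cyano group contributes C8 and N2. Two bonds are new on the product side: N1-C8 forms between the substituted azide nitrogen and the cyano carbon, and N4-N2 forms between the terminal azide nitrogen and the cyano nitrogen. No drawn connection between atoms is gone. C8-N2, a triple bond on the left, is a ring bond on the right, and N7-N4, part of the azide chain on the left, is also a ring bond there. On the product side the pentafluorophenyl ring and the ethylsulfonyl group stand on the adjacent ring atoms N1 and C8. The class is one in which two molecules become one; a reaction energy here is the product side's energy less the reactant side's, taken between the separate, relaxed molecules of the two sides; a single level serves throughout, B3LYP-D3(BJ)/def2-SVP in the gas phase, for geometries and harmonic frequencies too. The electronic reaction energy of this step, -35.9 kcal/mol, becomes -32.0 kcal/mol with zero-point energy: the correction amounts to +3.9 kcal/mol. Zero-point energy is what vibrations hold even at absolute zero, and the correction is its change from the reactant side to the product side; one molecule made from two has more vibrations than the two had together. For the 30,156 computed steps of whatever class in which two molecules become one, the largest with 28 non-hydrogen atoms, the corrections centre on a median of +4.5 kcal/mol, with four in five between +3.4 kcal/mol and +5.6 kcal/mol; where no class is known, the rule by the count of molecules serves: add 4.5 kcal/mol to the electronic reaction energy and keep a margin of 1.1 kcal/mol. That margin comes from the classes counted, most of them cycloadditions, and holds less often outside them. Among 31 counted steps of this class the median correction is +4.0 kcal/mol; +3.8 kcal/mol to +4.3 kcal/mol holds four in five; this step lies inside that range. The reaction energy with zero-point energy of a further step of this class is estimated as its electronic reaction energy plus 4.0 kcal/mol, the margin being 0.3 kcal/mol, and at least four in five of the counted corrections lie that near the median; what the margin covers is the correction's spread, not the error of a reaction energy. Worked on this step, the rule by the count of molecules gives -31.4 kcal/mol; the calculation has -32.0 kcal/mol; the two lie 0.6 kcal/mol apart, inside the count's margin of 1.1 kcal/mol. The class's rule on this step: -35.9 kcal/mol plus 4.0 kcal/mol gives -31.9 kcal/mol, which lies 0.1 kcal/mol from the computed -32.0 kcal/mol, inside the class's margin of 0.3 kcal/mol; of the two the class's rule lands nearer.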